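How far along its path does the saddle point of this step lie, and does that go with other steps of its kind?

Let us take it slowly, and begin with the groups that sit on and next to the reacting atoms in the reaction as drawn: `[BH3-:6][NH3+:7].CC(C)(Br)[CH:9]=[O:8]>>[BH2:6][NH2:7].CC(C)(Br)[CH2:9][OH:8]`. In the left-hand molecule, B6 carries a formal negative charge and N7 a formal positive charge, and a single bond joins the two atoms. B6 bears three hydrogens, and H6 is one of them. N7 also bears three hydrogens, and H7 is one of them. No carbon group sits on either atom. The second molecule is an aldehyde, with no formal charge on any atom. C9 bears one hydrogen, has a double bond to O8, and is joined to a neighbouring carbon. That neighbouring carbon bears a bromine atom and two methyl groups, and it has no hydrogen of its own. O8 is bonded to C9 alone.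

The step drawn here, read from left to right, is a transfer of two hydrogens from an amine borane to a carbonyl group.

Now follow each hydrogen in turn, reading from left to right. H6 starts on B6 and ends on C9: B6-H6 breaks and H6-C9 forms. H7 starts on N7 and ends on O8: H7-N7 breaks and H7-O8 forms. That makes two bonds that form and two that break. At the same pair of atoms, C9-O8 drops to a single bond. Look next at what each product carries. In the alcohol `CC(C)(Br)[CH2:9][OH:8]`, C9 now bears two hydrogens, its original one and the former H6, beside O8 and the neighbouring carbon. O8 bears the former H7, so the carbonyl group has become an alcohol group. The bromine atom and the two methyl groups stay on their carbon, one atom away from C9, and none of their bonds stands among those that form or break. In the other product, `[BH2:6][NH2:7]`, B6 and N7 are still joined to each other, each bears two hydrogens, and neither carries a formal charge. Every atom of the two reactants is found again in the two products, so the molecules exchange two hydrogens and nothing else.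

How far a bond has come means the share that it has made of its change in Wiberg bond order between the path's two ends; energies are electronic, at B3LYP-D3(BJ)/def2-SVP, in the gas phase, counted from the complex of the two partners. The step has a barrier of 6.0 kcal/mol and a reaction energy of -23.4 kcal/mol. The saddle point in numbers: H7-O8 1.44 Å (bond order 0.23), H6-C9 1.41 Å (bond order 0.39), H7-N7 1.11 Å (bond order 0.66) and B6-H6 1.36 Å (bond order 0.54). 35%: so far, on the mean, the four forming and breaking bonds have come at the saddle point; over 235 steps of the class, computed alike, the median is 38%, and the middle eight tenths run from 34% to 40%: this step lies at the lower edge of that span, within a point of its end. Halved at the median of their reaction energies, -17.5 kcal/mol, these steps show a median of 36% at the saddle points of the more downhill half and of 39% in the other half: in this class the bonds have come less far at the saddle points of the more downhill steps; this step is of the more downhill half. Taken class by class, 167 classes computed alike: the classes' saddle points lie at a median of 26% in the third with the most downhill median reaction energies (-107.9 kcal/mol to -35.0 kcal/mol), 39% in the middle third, 51% in the third at the uphill end (-7.8 kcal/mol to +38.4 kcal/mol); this step's class, at -17.5 kcal/mol, belongs to the middle third; for related steps textbooks know this direction, the more downhill the earlier the saddle point, as the Hammond postulate. Within 4 points of the median of this step's class: there lie eight of ten or more of its steps, and so much a next step of the class has to allow for; less far the more downhill that next step is.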